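Which atoms of these two partners join in this step, and what stands at each of them as drawn? In the thioketone `Fc1ccc([C:5](c2ccccc2)=[S:7])cc1`, C5 carries a phenyl group and a para-fluorophenyl group beside its double bond to S7. In diazomethane `[CH2:6]=[N+:9]=[N-:8]`, C6 carries two hydrogens beside its double bond to N9. The product side is `Fc1ccc([C@:5]2(c3ccccc3)[N:8]=[N:9][CH2:6][S:7]2)cc1`. As drawn, from left to right, this step is a 1,3-dipolar cycloaddition of a diazo compound to a thiocarbonyl group. The other way round in which these two partners could join is not computed here, so this calculation says nothing on which way round is preferred.

In diazomethane the chain of heavy atoms runs C6, N9, N8, with a formal positive charge on N9 and a formal negative charge on the terminal N8. On the product side there are two new bonds. C6-S7 forms between the methylene end of the diazo compound and the sulfur of the thioketone. N8-C5 forms between the terminal nitrogen and the thiocarbonyl carbon. C6-N9 drops to a single bond, and S7-C5 drops to a single bond. The product holds a five-membered ring of one sulfur, two nitrogens and two carbons, with a double bond between the nitrogens and no formal charge on any atom. In this ring S7 is bonded to both carbons, and C6 is bonded to S7 and N9. C5 now has four different neighbours: S7, N8 and the two aromatic groups. The drawing gives this centre one defined configuration.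

Only the level of the energy changes: the geometries are those of B3LYP-D3(BJ)/def2-SVP; electronic energies in the gas phase are used throughout; reaction energies are differences between the separate, relaxed molecules of the two sides. This step's reaction energy is -14.9 kcal/mol at B3LYP/def2-SVP and -22.5 kcal/mol at B3LYP-D3(BJ)/def2-SVP: a shift of -7.6 kcal/mol. Within the class, over 71 counted steps, the same change of level shifts the reaction energy by -8.1 kcal/mol in the median, by -9.5 kcal/mol to -6.2 kcal/mol in eight of ten; not among those counted, this step lies inside that span. With a further step of this class in hand, take 8.1 kcal/mol off its reaction energy at B3LYP/def2-SVP to estimate the one at B3LYP-D3(BJ)/def2-SVP, allowing 1.9 kcal/mol, that span's farthest reach from its median; it is the shift's spread that the margin measures: how near either level comes to the true value is another matter. Worked on this step, -14.9 kcal/mol less 8.1 kcal/mol makes -23.0 kcal/mol; at B3LYP-D3(BJ)/def2-SVP the calculation gives -22.5 kcal/mol; 0.5 kcal/mol apart, inside the margin. B3LYP-D3(BJ)/def2-SVP puts this step's reaction energy too high: on the same geometries ωB97M-V/def2-TZVP gives -30.1 kcal/mol.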